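How high is the barrier when a pyrazole turns against a quinolinone? We have a pair of drawings on the board, and we work from what they display before we touch any energy. OrbMol v2 (a neural network potential) provided both geometries and energies. Our first drawing is molecule A, `C(N/C(=N/[H])N)(=O)c1c[n:7][n:1](-[c:3]2[cH:6]ccc3[c:5]2ccc([nH]3)=O)[c:8]1[CH:2](C)C`, and our second is molecule B, `c1[c:9]2[c:16]([cH:10]c([nH]c2ccc1)=O)-[n:11]1[n:13]cc([c:14]1[CH:12]1CC1)C(=O)N/C(=N/[H])N`.

We start with what they share. In each, a pyrazole nitrogen is bonded to a ring carbon of a quinolinone, the lactam ring carries its carbonyl and its nitrogen-hydrogen, and the pyrazole holds an acylguanidine arm on the carbon beside the alkyl-bearing carbon. The alkyl group is where we see the first difference: molecule A has an isopropyl group, and molecule B has a cyclopropyl group. The second difference lies in the quinolinone. In molecule A, C3 sits in the benzene ring, whereas in molecule B, C16 sits in the lactam ring and its neighbour C10 is bonded to the carbonyl carbon. The step, each time, is a turn around the bond that joins two aromatic rings, through the plane.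

We take molecule A first and follow its rings through the turn. Around N1-C3 of molecule A, C8 bears a branched alkyl carbon, N7 is bare, C5 belongs to a fused ring and C6 bears a hydrogen. At the saddle point C8 of molecule A faces C6 and N7 faces C5. The twist about N1-C3 of molecule A reads 6° in the transition structure, against about 90° at the start and about 80° at the end. At the saddle point, where C8 of molecule A meets C6, H2···H6 is down to 1.67 Å.

Now we walk through the other drawing in the same order. Next to the axis of molecule B, C9 belongs to a fused ring, C10 bears a hydrogen, C14 bears a branched alkyl carbon and N13 is bare. In the flat form of molecule B C14 lines up with C10, and N13 with C9. The twist of one ring against the other of molecule B goes from about 65° at the start to 4° in the transition state and to about 70° at the end. Where C14 of molecule B passes C10, H12···H10 closes to 2.07 Å at the transition state.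

With both geometries on the board, we turn to the energy column. Counting starts at the starting minimum, in gas-phase electronic energy. We write down a 15.9 kcal/mol barrier for molecule A and a climb of 8.8 kcal/mol to the saddle point for molecule B. Each barrier comes from one starting conformer only. The end of molecule A lies at 0.1 kcal/mol against the start, which counts as level. Counted from the start, the final form of molecule B is 1.6 kcal/mol higher. A single saddle point was found per molecule, and others may exist. Every figure on our board comes from that single source. The potential approximates ωB97M-V in def2-TZVPD. Which of the pair climbs further? From molecule B to molecule A the barrier goes up by 7.1 kcal/mol. We look back at the isopropyl and cyclopropyl groups, and at the ring that holds each axis carbon. These are different molecules, so a gap in barrier need not come from the axis alone.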